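Bonds to make and break in `CC[n:2]1[n:1][c:4](C(C)(C)C)[o:8][c:5]1=O>>CC[N-:2][N+:1]#[C:4]C(C)(C)C.O=[C:5]=[O:8]`: none to make; C4-O8 breaks and N2-C5 breaks, and the ring comes apart into two molecules. The starting molecule is a neutral five-membered ring of two nitrogens, two carbons and one oxygen, with a carbonyl oxygen outside the ring. Going round by label: N2 is bonded to N1 and C5; N1 is double-bonded to C4; C4 is bonded to O8; O8 is bonded to C5, the carbonyl carbon. The ethyl group sits on N2, joined through its methylene carbon, and the tert-butyl group sits on C4, joined through its quaternary carbon. N1 and O8 carry no group. The small product is carbon dioxide: C5 keeps its carbonyl oxygen and O8, and C5-O8 rises to a double bond. The other product is an open chain, neutral overall. In it, C4-N1 is a triple bond, N1 bears a formal positive charge and N2 bears a formal negative charge.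

We have computed 34 reactions of this reaction's class ourselves and counted them into a card (the numbers of one class's reactions, counted together); as drawn, each of them is a loss of carbon dioxide from a 1,3,4-oxadiazol-2(3H)-one to a nitrile imine; they all start from a 3-methyl-1,3,4-oxadiazol-2-one with a group at position 5, a 3-ethyl-1,3,4-oxadiazol-2-one with a carbon group at position 5, a 5-methyl or 5-phenyl-1,3,4-oxadiazol-2-one with a group on nitrogen 3, or a 5-methyl-3-phenyl-1,3,4-oxadiazol-2-one with a group in the meta position. A barrier counts from the minimum at the reactant end of the path; all energies are electronic, at ωB97M-V/def2-TZVP//B3LYP-D3(BJ)/def2-SVP in the gas phase. Half of the card's barriers lie under 58.8 kcal/mol, half over it; the middle eight tenths reach from 57.0 kcal/mol to 61.1 kcal/mol. Tried on its own members, each left out in turn, the median of the others misses the calculated barrier by 1.6 kcal/mol on the mean; 79% of these estimates lie within two kcal/mol. The estimate for this reaction is 58.8 kcal/mol: the median of the members beside it. Computed, this reaction's barrier comes to 58.0 kcal/mol. That lies inside the span of the card's middle eight tenths. The estimate came out 0.8 kcal/mol too high, a miss smaller than the card's mean error of 1.6 kcal/mol. At the saddle point, in eight of ten of the card's reactions C4-O8 measures between 2.30 Å and 2.52 Å; the card's estimate is 2.47 Å, the calculated length 2.56 Å; in eight of ten of the card's reactions N2-C5 measures between 1.65 Å and 1.76 Å; the card's estimate is 1.67 Å, the calculated length 1.67 Å.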